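`O=c1o[cH:6][cH:3][cH:4][c:8]1C(F)(F)F.CO[C:5]#[C:7]C>>CO[C:5]1=[C:7](C)[C@@H:6]2OC(=O)[C@@:8]1(C(F)(F)F)[CH:4]=[CH:3]2`

`C[c:8]1c(=O)o[cH:6][cH:3][cH:4]1.CO[C:5]#[C:7]C>>CO[C:5]1=[C:7](C)[C@@H:6]2OC(=O)[C@@:8]1(C)[CH:4]=[CH:3]2`

As drawn, from left to right, either reaction is a Diels-Alder reaction of a 2-pyrone with an alkyne.

Same in both the trifluoromethyl member and the methyl member: the alkyne partner, with a methoxy group on C5 and a methyl group on C7, and the six-membered pyrone ring, a cyclic ester. Going round that ring: carbonyl carbon, ring oxygen, C6, C3, C4, C8, then back to the carbonyl carbon.

Two bonds form, C8-C5 and C6-C7, and none breaks as drawn. Inside the ring, C8-C4 drops to a single bond, C3-C6 drops to a single bond, and C4-C3 rises to a double bond. C5-C7 is the triple bond of the alkyne and a double bond in the product.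

The one change is the group on C8: trifluoromethyl in one member, methyl in the other. It sits directly on a reacting atom, at the C8 end of the new bond C8-C5, and right beside the carbonyl carbon.

Each product is a bridged bicycle with C6 and C8 as bridgeheads. Three two-atom bridges link them: C5 and C7 with their double bond, C4 and C3 with theirs, and the ester, ring oxygen plus carbonyl carbon. C8 now carries four carbon neighbours: the varied group, C4, C5 and the carbonyl carbon.

No lower barrier is named where the two lie within 1.0 kcal/mol; every barrier below is an electronic energy in the gas phase; the geometries come from B3LYP-D3(BJ)/def2-SVP for both levels; for either member a barrier is the height above the separated molecules.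

At M06-2X/def2-TZVP the calculation gives 22.3 kcal/mol for the trifluoromethyl member and 24.5 kcal/mol for the methyl member; the trifluoromethyl member's is the lower by 2.2 kcal/mol.

The barriers at ωB97M-V/def2-TZVP are 21.3 kcal/mol for the trifluoromethyl member and 23.2 kcal/mol for the methyl member, a gap of 1.9 kcal/mol with the trifluoromethyl member as the lower.

Set against M06-2X/def2-TZVP, ωB97M-V/def2-TZVP moves the trifluoromethyl member's barrier by -1.0 kcal/mol and the methyl member's by -1.3 kcal/mol; taken as the methyl member's barrier less the trifluoromethyl member's, the gap is +2.2 kcal/mol at M06-2X/def2-TZVP and +1.9 kcal/mol at ωB97M-V/def2-TZVP, a move of 0.3 kcal/mol.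

Taking the counted pairs of the class together, 533 pairs of 315 reactions, 0.5 kcal/mol is the median size of a barrier's move and 0.3 kcal/mol that of a gap's; eight of ten gaps move by 0.6 kcal/mol or less; 319 of the pairs have a gap that is called at M06-2X/def2-TZVP: at ωB97M-V/def2-TZVP the order is kept in 273 of these, turned round in none and too close to call in 46; this pair is one of those counted.

Where a further pair of the class comes in, what the gap is at M06-2X/def2-TZVP serves as the estimate at ωB97M-V/def2-TZVP, and 0.6 kcal/mol is what eight of ten keep within; a single barrier moves further, though by less than twice as much: 0.5 kcal/mol in the median against 0.3 kcal/mol; the 0.6 kcal/mol comes from the spread of the gaps' moves and holds nothing of the error of either level.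

The gap of this pair moves by 0.3 kcal/mol, which lies within the 0.6 kcal/mol of eight in ten; the pair's order holds: the trifluoromethyl member has the lower barrier at M06-2X/def2-TZVP and at ωB97M-V/def2-TZVP.

How often such an estimate holds was counted on some computed cases of the class; for further cases it may hold less often.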